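The drawn reactant, `C[c:4]1[n:2][n:3][n:6](-c2ccccc2)[n:5]1`, is a five-membered ring of one carbon and four nitrogen atoms. The methyl group sits on C4 and the phenyl group on N6, while N5, the atom between those two, carries no substituent. N2 and N3 form the remaining edge of the ring and bear no group. Reading round the ring, C4 is joined to N2 and N5, N3 is joined to N2 and N6, and N5 closes the circuit to N6. The reaction cuts this ring along two bonds: C4-N2 and N6-N3 break. N2 and N3 leave as dinitrogen, `N#N`, and C4, N5 and N6 stay joined in `C[C:4]#[N+:5][N-:6]c1ccccc1`, drawn with a triple bond between C4 and N5 and with opposite formal charges on N5 and N6.

From the structures alone, one would expect the cost to lie in two things: giving up the ring and building a high-energy dipole from C4, N5 and N6. The forecaster reasoned that the very strong triple bond of dinitrogen would pay back a great deal of that cost. That payback should arrive only as the fragments separate, so the forecaster expected a transition state roughly midway along the path. The forecaster inferred the height of the barrier from the strong heating that such fragmentations should need. The forecaster argued that the two breaking bonds differed in kind. N6-N3 would be a formally single bond weakened by the repulsion of adjacent lone pairs, whereas C4-N2 would have partial double-bond character within the ring. The forecaster concluded that N6-N3 should lengthen first and that C4-N2 should cleave later. It expected both changes to fall within one passage, with a single transition state and no intermediate.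

The path can now be followed from the reactant end. For the energies that come next, barriers are counted from the minimum at the reactant end of the path; unless something else is named they are given in electronic energy, in the gas phase, at B3LYP-D3(BJ)/def2-SVP. For the progress of the two ring bonds, the bond orders are of Wiberg's kind, in the IAO basis. The quantities to watch are the distances C4-N2 and N6-N3 and their bond orders. Take the ring on the climb toward the saddle point: at 50% of the stretch of the path in which the bonds change the electronic energy at B3LYP-D3(BJ)/def2-SVP in the gas phase is 37.4 kcal/mol above the minimum at the reactant end of the path, with C4-N2 at 1.62 Å (bond order 0.77), N6-N3 at 2.12 Å (0.41).

In the calculation, the saddle point of this path gives a barrier in electronic energy above the minimum at the reactant end of the path at B3LYP-D3(BJ)/def2-SVP in the gas phase that comes to 39.3 kcal/mol. Beside it stands a barrier in electronic energy above the minimum at the reactant end of the path at ωB97M-V/def2-TZVP//B3LYP-D3(BJ)/def2-SVP in the gas phase that comes to 46.9 kcal/mol. Regarding the height, the blind forecast of 40.0 kcal/mol for the barrier in electronic energy above the minimum at the reactant end of the path at B3LYP-D3(BJ)/def2-SVP in the gas phase lies 0.7 kcal/mol over the calculated value and counts as a hit.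

How far along the path does this saddle point lie? The transition state comes at 59% of the stretch of the path in which the bonds change. The blind forecast that the transition state would be central does not hold: judged by how far the bond changes have come, the transition state is late.

Toward the product end, the same two contacts are the ones to read again: at 99% of the stretch of the path in which the bonds change the electronic energy at B3LYP-D3(BJ)/def2-SVP in the gas phase is 26.6 kcal/mol above the minimum at the reactant end of the path, with C4-N2 at 2.44 Å (bond order 0.07), N6-N3 at 2.50 Å (0.07).

How do the two breaking bonds divide the path between them? N6-N3 is half changed at 32% of the stretch of the path in which the bonds change, and C4-N2 is half changed at 54% of that stretch. As to the sequence, the blind forecast that N6-N3 would change before C4-N2 along the path holds: along the path C4-N2 lags behind N6-N3. The forecast that the path would run in one stage holds: along the path the bonds change in one stage.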